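Let us start with what the two reactions share. In both, the sulfur partner `CSO` meets a terminal alkyne that carries a methylene group on its inner carbon. We draw the oxazol-2-yl case in full: `c1coc(C[C:5]#[CH:4])n1.C[S:8][OH:3]>>C[S@@:8]([C:5](Cc1ncco1)=[CH2:4])=[O:3]`. Reading the labels, two bonds form, C4-H3 and C5-S8, and O3-H3 breaks. H3 leaves O3 for the terminal carbon C4, S8 takes the inner carbon C5, and O3 stays on S8. C4-C5 is drawn triple on the left and double on the right, and O3-S8 goes from single to double. All of this is common to both members.

What we change is the group on the methylene carbon. In the oxazol-2-yl member it is a five-membered ring with oxygen and nitrogen, joined through the carbon between those two atoms. In the other member, `Fc1ccccc1C[C:5]#[CH:4].C[S:8][OH:3]>>C[S@:8]([C:5](Cc1ccccc1F)=[CH2:4])=[O:3]`, it is a benzene ring with fluorine on the carbon beside the point of attachment. The methylene carbon is bonded to C5. The varied group stands on the methylene carbon, with that one carbon between the group and C5, an atom that gains a bond.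

Does a change at this position reach the barrier at all? Does it reach C5-S8, the forming bond nearest to it? Does it reach the hydrogen in transit?

To keep the numbers straight, unless the sentence names something else, read every energy as electronic energy at ωB97M-V/def2-TZVP on geometries from B3LYP-D3(BJ)/def2-SVP in the gas phase and every barrier as measured from the complex of the two partners. In the calculation, from the 2-fluorophenyl member to the oxazol-2-yl member the barrier in electronic energy above the complex of the two partners at ωB97M-V/def2-TZVP//B3LYP-D3(BJ)/def2-SVP in the gas phase goes down by 1.7 kcal/mol, from 18.9 kcal/mol to 17.2 kcal/mol.

Now we go to the two transition states, bond by bond. By bond order is meant the Wiberg bond order in the IAO basis, at B3LYP-D3(BJ)/def2-SVP. We begin at C5-S8, on the carbon next to the methylene group: how long is it in each member? Then what of C4-H3 and O3-H3, and how evenly do the three bonds change? The two members are about the same in the C4-H3 distance, the C5-S8 distance, the O3-H3 distance, the mean share of their change in bond order that the three forming and breaking bonds have made and the synchronicity, all at the transition state.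

Next we look at the hydrogen in transit, one member at a time. O3-H3 and C4-H3 are about equally far along at the transition state of the 2-fluorophenyl member. Likewise, at the transition state of the oxazol-2-yl member, O3-H3 and C4-H3 are about equally far along. Along the path as a whole, the transition state is early in both members.

Where does the step end? The oxazol-2-yl member arrives at `C=C(Cc1ncco1)[S@](C)=O`, and the 2-fluorophenyl member at `C=C(Cc1ccccc1F)[S@@](C)=O`. The reaction energy in electronic energy between the minima at the two ends of the path at ωB97M-V/def2-TZVP//B3LYP-D3(BJ)/def2-SVP in the gas phase for the 2-fluorophenyl member, -25.5 kcal/mol, and that for the oxazol-2-yl member, -25.9 kcal/mol, are about the same.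

And how much hangs on the method? The 2-fluorophenyl member has a barrier for the 2-fluorophenyl member of 16.1 kcal/mol in electronic energy above the complex of the two partners at B3LYP-D3(BJ)/def2-SVP in the gas phase. The oxazol-2-yl member has a barrier for the oxazol-2-yl member of 14.0 kcal/mol in electronic energy above the complex of the two partners at B3LYP-D3(BJ)/def2-SVP in the gas phase.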